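`CC[CH:2]=[N+:3]=[N-:6].C[C:7](C(=O)C(F)(F)F)=[CH2:9]`

Ring of five atoms to keep in view: C2, N3, N6, C9 and C7, spread over two molecules until the reaction closes it, in `CC[CH:2]=[N+:3]=[N-:6].C[C:7](C(=O)C(F)(F)F)=[CH2:9]>>CC[C@@H:2]1[N:3]=[N:6][CH2:9][C@@:7]1(C)C(=O)C(F)(F)F`. One molecule is a small diazo compound, a chain of C2, N3 and N6 with a formal plus charge on N3 and a formal minus charge on N6. Its C2 carries an ethyl group and one hydrogen. The other molecule is a ketone with an alkene on one side and a trifluoromethyl group on the other. Its double bond is C7-C9: C9 is a plain methylene end, and C7 carries a methyl group and the carbonyl carbon. Note for later: C2-C7 forms between the carbon end of the diazo chain and the substituted alkene carbon, and N6-C9 forms between the terminal nitrogen and the methylene end. C2-N3 drops to a single bond, and C7-C9 drops to a single bond. At the transition state the carbonyl group on C7 is s-trans, with its oxygen on the side of its bond to C7 away from the double bond C7-C9. The product's new ring has two adjacent nitrogens and no formal charges; C2 and C7 are now stereocentres, C7 bears four carbons, and C9 is a ring methylene.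

We have computed 30 reactions of this reaction's class ourselves and counted them into a card (a summary in numbers, counted over reactions of one class); as drawn, each of them is a 1,3-dipolar cycloaddition of a diazo compound to an alkene; they all pair a diazo compound with 1,1-dicyanoethene, N-allylmaleimide, or a monosubstituted or 1,1-disubstituted alkene; the card takes, of each reaction, the path that bonds the substituted carbon of the alkene to the carbon end of the dipole. Measured from the separated molecules, every barrier here is an electronic energy at ωB97M-V/def2-TZVP//B3LYP-D3(BJ)/def2-SVP in the gas phase. The card's barriers: median 14.1 kcal/mol; eight in ten from 9.1 kcal/mol to 20.5 kcal/mol. For a member left out, the estimate by the others' median lies 3.9 kcal/mol from its calculated barrier on the mean; it comes within two kcal/mol for 30% of the members. The estimate for this reaction is 14.2 kcal/mol: the median of the members beside it. This reaction's own calculation finds a barrier of 8.9 kcal/mol. Among the card's barriers this one lies under the lower end of the span that holds eight of ten. The estimate came out 5.3 kcal/mol too high, a miss larger than the card's mean error of 3.9 kcal/mol. At the saddle point, C2-C7 measures 2.26 Å to 2.42 Å in eight of ten of the card's reactions, 2.32 Å by the card's estimate and 2.35 Å in the calculation; N6-C9 measures 1.92 Å to 2.17 Å in eight of ten of the card's reactions, 2.10 Å by the card's estimate and 2.04 Å in the calculation.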